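Next to the reacting atoms of `C[CH2:7][OH:5].C/[N:8]=[CH:6]/C1CCC1>>C[CH:7]=[O:5].C[NH:8][CH2:6]C1CCC1` stand three groups: a methyl group on C7, a methyl group on N8 and a cyclobutyl ring on C6. The step drawn here, read from left to right, is an uncatalysed transfer of two hydrogens from an alcohol to an imine. The alcohol is ethanol, `C[CH2:7][OH:5]`: its C7 carries O5 and the hydrogen H7, and its O5 carries the hydrogen H5. The imine, `C/[N:8]=[CH:6]/C1CCC1`, has a double bond between C6 and N8; C6 carries one hydrogen beside its ring, and N8 carries no hydrogen. H7 leaves C7 and passes to C6: H7-C7 breaks and H7-C6 forms. H5 leaves O5 and passes to N8: O5-H5 breaks and H5-N8 forms. The hydrogen from carbon thus ends on carbon, and the hydrogen from oxygen ends on nitrogen. C7-O5 rises to a double bond, and the alcohol becomes acetaldehyde, `CC=O`. C6-N8 drops to a single bond, and the imine becomes the amine `C[NH:8][CH2:6]C1CCC1`, in which C6 bears two hydrogens and N8 bears one. The level is B3LYP-D3(BJ)/def2-SVP throughout, and the kind of energy is electronic; no structure was relaxed in a solvent model: each such model acts on the gas-phase geometries as they are; every barrier is taken from the separated molecules. This step has a barrier of 18.5 kcal/mol in the gas phase and one of 18.9 kcal/mol in a conductor-like polarizable continuum model of toluene; the shift with the change of medium is +0.4 kcal/mol. With 167 steps of this class counted, a median shift of +0.8 kcal/mol is found, and a span of +0.4 kcal/mol to +1.1 kcal/mol for eight of ten; this step belongs to those counted and lies at the lower edge of that span. With a further step of the class in view, the class's rule gives that step's barrier in the conductor-like model of toluene as the one in the gas phase plus 0.8 kcal/mol, in most cases within 0.4 kcal/mol (so far does the span reach from its median); the margin is as wide as the shift scatters in the class and says nothing of a model's accuracy. For the step at hand, 18.5 kcal/mol plus 0.8 kcal/mol gives 19.3 kcal/mol, beside 18.9 kcal/mol computed in the conductor-like model of toluene, a distance of 0.4 kcal/mol, inside the margin; the barrier in the gas phase, left as it is, lies just as far from the value computed in the conductor-like model of toluene, 0.4 kcal/mol.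

How often such an estimate holds was counted on some computed cases of the class; for further cases it may hold less often.

B3LYP-D3(BJ)/def2-SVP puts this step's gas-phase barrier too low: on the same geometries ωB97M-V/def2-TZVP gives 28.2 kcal/mol.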